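`C[SiH2:4][CH2:6]/[CH:8]=[CH:7]/Cc1ccccc1>>C[SiH2:4][C@@H:7](Cc1ccccc1)[CH:8]=[CH2:6]`

`C[SiH2:4][CH2:6]/[CH:8]=[CH:7]/c1ccc(F)cc1>>C[SiH2:4][C@H:7](c1ccc(F)cc1)[CH:8]=[CH2:6]`

Each of the two reactions drawn here, read from left to right, is a 1,3-silyl shift of an allylsilane.

The single change between the two structures is the group on C7. The benzyl member carries a benzyl group there, a methylene joined to a phenyl ring; the 4-fluorophenyl member carries a benzene ring bound directly to C7, with fluorine on the ring carbon opposite that bond. The rest of the two reactants is identical. Each is an open chain in which Si4 bears a methyl group and two hydrogens and is joined to the methylene carbon C6; C6 is joined to C8, and C8 is double-bonded to C7, with Si4 and the varied group drawn trans across that double bond. In both reactions Si4-C7 forms and Si4-C6 breaks. C6-C8 rises to a double bond and C8-C7 drops to a single bond. The varied group sits on C7, an atom that gains a bond to silicon. Each product has C7 bonded to Si4, to one hydrogen, to the varied group and to C8, and C8 carries the terminal methylene C6 as part of a vinyl group. C7 is drawn as a stereocentre in each product.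

A gap is called only where it is larger than 1.0 kcal/mol; the numbers compared are electronic energies at B3LYP-D3(BJ)/def2-SVP; the energies in both media rest on the geometries optimised in the gas phase; the two barriers have one kind of zero: the reactant at its lowest located minimum. In the gas phase the calculation gives 53.1 kcal/mol for the benzyl member and 47.9 kcal/mol for the 4-fluorophenyl member: the 4-fluorophenyl member has the lower one, by 5.2 kcal/mol. For the benzyl member the barrier in a conductor-like polarizable continuum model of toluene is 52.6 kcal/mol, for the 4-fluorophenyl member it is 47.3 kcal/mol; the gap is 5.3 kcal/mol, and the lower barrier is the 4-fluorophenyl member's. The change from the gas phase to the conductor-like model of toluene moves the benzyl member's barrier by -0.5 kcal/mol and the 4-fluorophenyl member's by -0.6 kcal/mol; the gap between the two, counted as the 4-fluorophenyl member's barrier less the benzyl member's, changes from -5.2 kcal/mol to -5.3 kcal/mol, by 0.1 kcal/mol. Taking the counted pairs of the class together, 245 pairs of 186 reactions, the median size of a barrier's move is 0.6 kcal/mol, that of a gap's move 0.2 kcal/mol; 0.5 kcal/mol or less holds for eight of ten gaps; counted over the 158 pairs whose gap is called in the gas phase: the same order in the conductor-like model of toluene in 154, the other order in none, too close to call in 4; this pair is one of those counted. If a further pair of this class is in question, the gap in the gas phase carries over to the conductor-like model of toluene as it is, within 0.5 kcal/mol in eight cases of ten; a single barrier is another matter: its median move, 0.6 kcal/mol, is at least twice the gap's, 0.2 kcal/mol; none of these numbers says how accurate the continuum model is. With 0.1 kcal/mol, the move of this pair's gap lies within the 0.5 kcal/mol that eight of ten keep; the 4-fluorophenyl member has the lower barrier in the gas phase and in the conductor-like model of toluene alike: the order holds.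

How often such an estimate holds was counted on some computed cases of the class; for further cases it may hold less often.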